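In `C/[N:5]=[CH:4]/[CH:2]=[C:8](/c1ccc(Br)cc1)[O:7][C:1](C)=O>>C[N:5](/[CH:4]=[CH:2]\[C:8](c1ccc(Br)cc1)=[O:7])[C:1](C)=O` the bond to be made is N5-C1 and the bond to be broken is O7-C1. The step drawn here, read from left to right, is a 1,5-shift of an acyl group from oxygen to nitrogen. The reactant is an open chain of five atoms, N5, C4, C2, C8 and O7, with an acetyl group on its oxygen end. N5 is an imine nitrogen: it carries a methyl group and is doubly bonded to C4. C4 bears one hydrogen and is singly bonded to C2, which bears one hydrogen and is doubly bonded to C8. C8 carries a para-bromophenyl ring and O7, and this end of the chain is an enol ester, with O7 singly bonded to C1, the carbonyl carbon of the acetyl group. As drawn, C4 and O7 stand cis across the C2-C8 double bond, and the methyl group on N5 stands trans to C2 across the N5-C4 double bond. The product is an amide and a ketone in one molecule. Its nitrogen N5 has three single bonds, to the methyl group, to C1 and to C4. Along the chain, N5-C4 drops to a single bond, C4-C2 rises to a double bond, C2-C8 drops to a single bond and C8-O7 rises to a double bond. As drawn, N5 and C8 stand cis across the C4-C2 double bond. C8 is the ketone carbon, between C2 and the bromophenyl ring. The comparison is of electronic energies in the gas phase; the geometries come from B3LYP-D3(BJ)/def2-SVP and stay the same at both levels; by reaction energy is meant the difference between the reactant and the product, each at its lowest located minimum. At B3LYP-D3(BJ)/def2-SVP this step's reaction energy is -12.7 kcal/mol; at B3LYP-D3(BJ)/def2-TZVP it is -10.3 kcal/mol; the shift is +2.4 kcal/mol. Within the class, over 156 counted steps, the median shift is +1.5 kcal/mol and eight of ten fall between +0.6 kcal/mol and +2.4 kcal/mol; this step, one of those counted, lies at the upper end of that span. For a further step in this class, the reaction energy at B3LYP-D3(BJ)/def2-TZVP is estimated as the one at B3LYP-D3(BJ)/def2-SVP plus 1.5 kcal/mol; 0.9 kcal/mol is the margin, that span's farthest reach from its median; what the margin covers is the shift's spread among the counted steps, not the error of either level. Applied to this step, the rule turns -12.7 kcal/mol into -11.2 kcal/mol (plus 1.5 kcal/mol); the value computed at B3LYP-D3(BJ)/def2-TZVP is -10.3 kcal/mol; the two values lie 0.9 kcal/mol apart, inside the margin.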